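`[CH2:8]=[O+:7][O-:2].Clc1cccc([CH:9]=[CH2:6])c1`

What has to be made and what broken among the bonds C8-C6, O2-C9, C8-O7 and C6-C9 in `[CH2:8]=[O+:7][O-:2].Clc1cccc([CH:9]=[CH2:6])c1>>Clc1cccc([C@@H:9]2[O:2][O:7][CH2:8][CH2:6]2)c1`?

As drawn, from left to right, this step is a 1,3-dipolar cycloaddition of a carbonyl oxide to an alkene.

Two bonds form. C8-C6 joins the methylene carbon of the carbonyl oxide to the terminal methylene carbon of the alkene, and O2-C9 joins the terminal oxygen of the carbonyl oxide to the alkene carbon that bears the aryl ring. No bond is drawn as broken outright: C8-O7 drops to a single bond, and C6-C9 drops to a single bond.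

What are the molecules on the two sides? The reactant side holds the carbonyl oxide `[CH2:8]=[O+:7][O-:2]`, in which O7 carries a formal positive charge and O2 a formal negative charge, and the alkene `C=Cc1cccc(Cl)c1`, a benzene ring with a vinyl group and, meta to it, a chlorine. The product side holds one molecule, `Clc1cccc([C@H]2CCOO2)c1`, with no formal charges. It contains a five-membered ring of three carbons and two adjacent oxygens, with a chlorophenyl group attached.

What sits at the reacting carbons? C8 and C6 each carry two hydrogens. C9 carries one hydrogen and the aryl ring, and in the product it is drawn as a stereocentre with one configuration.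

Both levels are run on one set of geometries, from B3LYP-D3(BJ)/def2-SVP; all energies are electronic energies in the gas phase; each reaction energy is taken between the separate, relaxed molecules of the two sides. The reaction energy of this step is -65.9 kcal/mol at B3LYP-D3(BJ)/def2-SVP, -70.2 kcal/mol at ωB97M-V/def2-TZVP; the shift is -4.3 kcal/mol. Among the 241 steps counted for this class, the median shift is -4.2 kcal/mol, with eight of ten between -5.1 kcal/mol and -3.0 kcal/mol; this step, one of those counted, lies inside that span. On a further step of the class, the class's rule gives that step's reaction energy at ωB97M-V/def2-TZVP as the one at B3LYP-D3(BJ)/def2-SVP less 4.2 kcal/mol, give or take 1.2 kcal/mol, that span's farthest reach from its median; the margin tells how well the one level can stand in for the other in this class, not how accurate either is. For this step the rule yields -65.9 kcal/mol less 4.2 kcal/mol, that is -70.1 kcal/mol; the value computed at ωB97M-V/def2-TZVP is -70.2 kcal/mol; the two values lie 0.1 kcal/mol apart, inside the margin.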